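`C[C:1]#[N+:3][S-:8].c1coc([C:6]2=[CH:7]CCC2)n1`

Two bonds have to be made: C1-C6 and S8-C7. No bond is drawn as broken. I write the step down before anything else: `C[C:1]#[N+:3][S-:8].c1coc([C:6]2=[CH:7]CCC2)n1>>C[C:1]1=[N:3][S:8][C@@H:7]2CCC[C@:6]12c1ncco1`. The step drawn here, read from left to right, is a 1,3-dipolar cycloaddition of a nitrile sulfide to an alkene.

I take the structures one at a time. One partner is `C[C:1]#[N+:3][S-:8]`. C1 carries a methyl group and is triply bonded to N3. N3 bears the positive formal charge and S8 bears the negative one. The other partner is `c1coc([C:6]2=[CH:7]CCC2)n1`. C6 and C7 are the two carbons of the double bond in a five-membered carbocycle. C7 carries one hydrogen. C6 carries a five-membered ring with one oxygen and one nitrogen, joined through the carbon that stands between those two atoms.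

Now the right-hand side: `C[C:1]1=[N:3][S:8][C@@H:7]2CCC[C@:6]12c1ncco1`. C1 is bonded to C6 there, and S8 is bonded to C7. The methyl group stays on C1. The ring with oxygen and nitrogen stays on C6, and C7 keeps its hydrogen. Counting atoms in this molecule, I find two five-membered rings that share one bond. C1-N3 is drawn triple on the left and double on the right. C6-C7 is drawn double on the left and single on the right. That settles what the drawing can tell me.

Now I walk the path from the reactant end, and I need my terms straight. For everything ahead, unless something else is named, an energy here is an electronic energy at B3LYP-D3(BJ)/def2-SVP in the gas phase, and a barrier is counted from the complex of the two partners. Bond orders are Wiberg bond orders in the IAO basis and charges are IAO charges.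

How far apart are C1 and C6, and S8 and C7, near the start of the stretch? 3% into the stretch of the path in which the bonds change, the electronic energy at B3LYP-D3(BJ)/def2-SVP in the gas phase stands at 5.7 kcal/mol above the complex of the two partners; C1-C6 is 2.74 Å long (bond order 0.03), S8-C7 is 2.86 Å long (0.09).

Where does the transition state lie? The transition state comes at 40% of the stretch of the path in which the bonds change. Judged by how far the bond changes have come, the transition state is early.

How high does that saddle point stand? The climb comes out as a barrier in electronic energy above the complex of the two partners at B3LYP-D3(BJ)/def2-SVP in the gas phase that comes to 13.2 kcal/mol. Right beside it stands a barrier in electronic energy above the complex of the two partners at ωB97M-V/def2-TZVP//B3LYP-D3(BJ)/def2-SVP in the gas phase that comes to 15.0 kcal/mol. The path runs in one stage.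

I go on along the path, past the saddle point, and look at C1-C6 and S8-C7 once more. 50% into the stretch of the path in which the bonds change, the electronic energy at B3LYP-D3(BJ)/def2-SVP in the gas phase stands at 12.2 kcal/mol above the complex of the two partners; C1-C6 is 2.15 Å long (bond order 0.39), S8-C7 is 2.50 Å long (0.46).

At 50% of that stretch the path is not yet at its end: the energy there lies 41.2 kcal/mol above the minimum at the product end of the path. For the whole step, the calculation arrives at a reaction energy in electronic energy between the minima at the two ends of the path at B3LYP-D3(BJ)/def2-SVP in the gas phase that comes to -29.0 kcal/mol. With the geometries unchanged, a better level, ωB97M-V/def2-TZVP, gives this step a reaction energy of -39.8 kcal/mol.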